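`C[CH:6]=[CH2:4].C[N:3](N)[C:5](=O)O`

On the reacting atoms of this step sit a methyl group, at C6, and a methyl group and an amino group, at N3: `C[CH:6]=[CH2:4].C[N:3](N)[C:5](=O)O>>C[CH:6]([CH2:4][C:5](=O)O)[N:3](C)N`.

The class of this step gathers steps that start from two molecules, drawn from a public data set and recomputed alike, in each of which, as here, a carbon-carbon bond forms, a carbon-nitrogen bond forms, a carbon-nitrogen bond breaks and a carbon-carbon double bond becomes a single bond. In the steps of one class the same bonds change and the same ones share an atom; the members have at most 10 non-hydrogen atoms.

The first molecule is propene, whose double bond joins C6 and C4. C6 bears the methyl group and one hydrogen, and C4 is the methylene end with two hydrogens. The second molecule is a hydrazine with a carboxyl group on one of its nitrogens. That nitrogen, N3, bears the methyl group, the amino group and the carboxyl carbon C5, and C5 carries a carbonyl oxygen and a hydroxyl group. N3-C5 breaks, and the two halves of that bond end up on the two carbons of the alkene. C5-C4 forms at the methylene end, N3-C6 forms at the carbon with the methyl group, and C6-C4 drops to a single bond. At the transition state the reacting atoms N3, C5, C4 and C6 form a ring of four atoms. The product is a carboxylic acid: C4 is now a methylene group bearing the carboxyl group, and C6 now bears the methylated hydrazine nitrogen N3 beside its methyl group and its hydrogen.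

Barriers from the separated molecules, in electronic energy, in the gas phase, on geometries optimised at B3LYP-D3(BJ)/def2-SVP. At B3LYP-D3(BJ)/def2-SVP this step's barrier is 48.4 kcal/mol, at ωB97M-V/def2-TZVP 51.7 kcal/mol: a move by +3.3 kcal/mol. Among the 217 steps of its class computed alike the median move is +3.7 kcal/mol; between +2.1 kcal/mol and +5.5 kcal/mol lie eight of ten: this step lies inside that span. For a next step computed alike expect the barrier at ωB97M-V/def2-TZVP within 1.8 kcal/mol of its barrier at B3LYP-D3(BJ)/def2-SVP plus the class's median: the sum lay that near in eight of ten or more of the steps counted. This step's own barriers, 48.4 kcal/mol at B3LYP-D3(BJ)/def2-SVP and 51.7 kcal/mol at ωB97M-V/def2-TZVP, differ by 3.3 kcal/mol; the class's median added gives a sum of 52.1 kcal/mol, 0.4 kcal/mol away: within the allowance. This step is one of the 217 steps counted.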